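`CC(=O)[N-:3][N+:8](C)=[CH2:1].C[C:4]#[CH:2]>>CC(=O)[N:3]1[N:8](C)[CH2:1][CH:2]=[C:4]1C`

`CC(=O)[N-:3][N+:8](C)=[CH2:1].FC(F)(F)[C:4]#[CH:2]>>CC(=O)[N:3]1[N:8](C)[CH2:1][CH:2]=[C:4]1C(F)(F)F`

One class holds both reactions shown: taken from left to right as drawn, either one is a 1,3-dipolar cycloaddition of an azomethine imine to an alkyne.

The single change between the two reactions stands on C4: the methyl member carries a methyl group on this atom, the trifluoromethyl member a trifluoromethyl group. On the left-hand side of each reaction stand two molecules. One is the azomethine imine: N3 bears an acetyl group and a formal negative charge, N8 bears a methyl group and a formal positive charge, and N8 is joined by a double bond to the methylene carbon C1. The other is the alkyne, in which C4 is joined by a triple bond to C2, and C2 bears a hydrogen. On the right-hand side stands one molecule, with a ring of five atoms: N3, N8, C1, C2 and C4. It carries neither formal charge. Two new bonds form in both members, C1-C2 and N3-C4. C1-N8 drops to a single bond and C2-C4 drops to a double bond. The changed group sits on C4, an atom whose bonds change, on both sides: on the left on an alkyne carbon, on the right on a ring carbon bonded to N3 and doubly bonded to C2.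

Which member has the lower, that is the more negative, reaction energy is said only for differences above 1.0 kcal/mol; both reaction energies are defined alike: the difference between the separate, relaxed molecules of the two sides, with the left-hand side subtracted; only the kind of energy changes; level and medium stay B3LYP-D3(BJ)/def2-SVP and the gas phase; neither kind of energy has structures of its own: structures and harmonic frequencies are those of B3LYP-D3(BJ)/def2-SVP; free energy is meant at 298.15 K, with each molecule as an ideal gas at 1 atm; two molecules end as one in both reactions: translation and rotation are given up for vibration, a loss of entropy that the free energy counts and the electronic energy does not.

The methyl member's reaction energy in electronic energy amounts to -64.1 kcal/mol, the trifluoromethyl member's to -66.9 kcal/mol: a difference of 2.8 kcal/mol, and the trifluoromethyl member lies lower.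

Taken in free energy, the reaction energy is -46.7 kcal/mol in the methyl member's case and -49.1 kcal/mol in the trifluoromethyl member's; the trifluoromethyl member's reaction energy is the lower of the two, by 2.4 kcal/mol.

The trifluoromethyl member's reaction energy less the methyl member's equals the energy of an exchange on paper, in which the trifluoromethyl member's reaction runs forwards and the methyl member's backwards.

On going from electronic energy to free energy the reaction energy of the methyl member shifts by +17.4 kcal/mol, the one of the trifluoromethyl member by +17.8 kcal/mol; the difference was -2.8 kcal/mol and becomes -2.4 kcal/mol: a change of 0.4 kcal/mol.

From 257 reactions of this class 263 pairs were formed and counted: signs aside, the median is 18.0 kcal/mol for a reaction energy's shift and 0.5 kcal/mol for a difference's change, and 1.0 kcal/mol bounds the change in eight pairs out of ten; a lower member can be named in electronic energy in 197 pairs: in free energy the same member is lower in 194, the other in none, and the call is too close in 3; the pairs counted for the class include this pair.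

Given a further pair from this class, the difference in free energy can be put equal to the one in electronic energy, a rule that is off by 1.0 kcal/mol or less eight times out of ten; the lower member stays the lower in 194 of 197 pairs that can be ranked; a difference changes by 0.5 kcal/mol in the median, a reaction energy on its own shifts by 18.0 kcal/mol: at least twice as much; what is measured is the change of the kind of energy, not the error of the harmonic treatment.

Carried over unchanged, this pair's difference would be off by 0.4 kcal/mol, within the 1.0 kcal/mol allowed; the ranking is the same both times: the trifluoromethyl member lies lower in electronic energy and in free energy.

How often such an estimate holds was counted on some computed cases of the class; for further cases it may hold less often.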